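`O[CH:3]=[O:5].C=[N:1][CH:2]=C`

Formic acid brings C3, a carbon that carries one hydrogen and a hydroxyl group and is double-bonded to O5. Its partner is an imine: N1 carries a methylene end through a double bond and is joined by a single bond to C2. C2 is a vinyl carbon, with one hydrogen of its own and a double bond to a terminal methylene group. Neither molecule carries a formal charge as drawn. The reaction as drawn is `O[CH:3]=[O:5].C=[N:1][CH:2]=C>>C=[N:1][C@H:3](O)[O:5][CH:2]=C`. Steps of two public data sets, computed anew, with the same pattern of forming, breaking and order-changing bonds between the same elements make up its class.

Four atoms react: C3 and O5 from the acid, N1 and C2 from the imine. Two bonds form, C3-N1 and O5-C2. One bond breaks, C2-N1. C3-O5 drops to a single bond. At the saddle point, these four reacting atoms form a ring of four atoms. The vinyl group leaves the nitrogen of the imine and ends up on the former carbonyl oxygen of the acid. No hydrogen changes place in this step: the hydroxyl group stays on C3 with its hydrogen, the hydrogen on C3 stays put, and C2 keeps its hydrogen and its double bond to the terminal methylene group. The methylene end at N1 also stays double-bonded to the nitrogen. New in the product are the links at C3, which now bears a hydrogen, a hydroxyl group, O5 and N1 and is a stereocentre as drawn. O5 now bears C3 and the vinyl group.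

Gas phase, electronic energies, barriers from the separated molecules; the geometries come from B3LYP-D3(BJ)/def2-SVP. This step's barrier is 63.6 kcal/mol at B3LYP/def2-SVP and 59.6 kcal/mol at B3LYP-D3(BJ)/def2-SVP: it moves by -4.0 kcal/mol. That move has a median of -5.4 kcal/mol in its class (121 steps computed alike) and runs from -7.3 kcal/mol to -4.1 kcal/mol in eight of ten: this step lies over the upper end of that span. Add the class's median to a barrier at B3LYP/def2-SVP: in eight of ten or more of these steps the sum lay within 1.9 kcal/mol of the barrier at B3LYP-D3(BJ)/def2-SVP; on a next step of the class allow for as much. This step's own sum, 58.2 kcal/mol, misses its barrier at B3LYP-D3(BJ)/def2-SVP by 1.4 kcal/mol: within the allowance; that allowance is the span's longer side: a step can lie beyond the nearer end of the span and within the allowance; with nothing added the two barriers lie 4.0 kcal/mol apart; this step is one of the 121 steps counted.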